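A: Seeing `Cc1cc(=O)n(-c2ccc(F)cc2)nc1C(=O)Nc1cccc(C(=O)N(C)C)[c:9]1[O-:3].C[CH2:6][Br:2]>>Cc1cc(=O)n(-c2ccc(F)cc2)nc1C(=O)Nc1cccc(C(=O)N(C)C)[c:9]1[O:3][CH2:6]C.[Br-:2]`, the forecaster pictured O3 attacking C6 with bromide leaving on the far side.

B: The step drawn here, read from left to right, is a displacement of halide from an alkyl halide by an aryloxide. What can we read straight off the drawing?

A: O3 carries the formal negative charge and is bonded to ring carbon C9. C6 is the methylene carbon of the bromoethane, bonded to Br2. As drawn, O3-C6 forms and C6-Br2 breaks.

B: How reactive did the forecaster think that oxygen would be?

A: It thought this nucleophile would be much tamer than a small, localised one. It reasoned that the charge on O3 would spread into the ring. It also expected the neighbouring amide group to steady that charge. The forecaster argued that part of this stabilisation would fade as the charge moved toward the bromine.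

B: What else went into its barrier?

A: The methyl group on C6 was thought to add a further cost. The forecaster assumed that joining two species into one would add a free-energy cost on top of the electronic height.

B: And the geometry it pictured?

A: It expected C6-Br2 to stretch clearly beyond its length in the bromoethane. The forecaster reasoned that a relatively weak oxygen nucleophile would keep O3-C6 well above its final length.

B: Now the calculation. How high is the barrier?

A: For the energies, the level is OrbMol v2 in the gas phase, the energies are given in free energy (low modes after Grimme, 1 M) and a barrier is counted from the separated molecules, unless something else is named. The numbers come from OrbMol v2, a neural network potential that learned from ωB97M-V/def2-TZVPD calculations; only one starting conformer was followed. The calculation arrives at an 18.4 kcal/mol barrier. The blind forecast of 20.5 kcal/mol for the barrier proved 2.1 kcal/mol too high.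

B: What separates the two sides?

A: On the overall balance, the calculation has a reaction energy of 7.2 kcal/mol, between the separate, relaxed molecules of the two sides.

B: What do the bonds look like at the saddle point?

A: As for the terms, charges are GFN2-xTB charges and bond orders are Wiberg bond orders from GFN2-xTB, on the potential's geometries. The optimised structure has an O3-C6 bond order of 0.31 at the transition state and a C6-Br2 bond order of 0.51. Beside them comes a C9-O3 bond order of 1.28.

B: What are the lengths for the bond that breaks?

A: The computed structures show a C6-Br2 distance of 1.97 Å at the reactant end of the path and a C6-Br2 distance of 2.47 Å at the transition state. The forecast of 2.35 Å for C6-Br2 proved 0.12 Å too short, which counts as a hit.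

B: And the bond that forms?

A: Here the geometries give an O3-C6 distance of 1.44 Å at the product end of the path, then an O3-C6 distance of 2.07 Å at the transition state. The forecast of 2.00 Å for O3-C6 proved 0.07 Å too short, which counts as a hit. The uphill reaction energy belongs to the gas phase, where nothing solvates the small halide ion; in a polar solvent such an alkylation as a rule runs downhill.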